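Which bonds change when this methoxyfuran reacts with this alkene that bears a trifluoroacetyl group, and what barrier does the step have?

Take it from the groups that sit on the reacting atoms, as drawn: `CO[c:4]1o[cH:3][cH:8][cH:9]1.O=C(C(F)(F)F)[CH:1]=[CH2:6]>>CO[C@@:4]12O[C@@H:3]([CH:8]=[CH:9]1)[C@H:1](C(=O)C(F)(F)F)[CH2:6]2`. As drawn, from left to right, this step is a Diels-Alder reaction.

The furan `CO[c:4]1o[cH:3][cH:8][cH:9]1` is a five-membered ring of one oxygen and four carbons. Its diene runs C4, C9, C8, C3, with C4-C9 and C8-C3 drawn as double bonds and the ring oxygen joined to both ends. C4 carries the methoxy group and no hydrogen, while C3, the other end, carries a hydrogen. C9 and C8 each have one hydrogen. The alkene `O=C(C(F)(F)F)[CH:1]=[CH2:6]` offers two reacting carbons: C6 is a methylene end, and C1 carries one hydrogen and the trifluoroacetyl group, a ketone carbonyl joined to a trifluoromethyl group.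

Two bonds form. C4-C6 joins the methoxy-bearing carbon to the methylene end, and C3-C1 joins the other end of the diene to the carbon with the trifluoroacetyl group. In the same step C4-C9, C8-C3 and C6-C1 each drop to a single bond, and C9-C8 rises to a double bond. At the saddle point the reacting atoms form a ring of six atoms; the arrangement is exo, and the carbonyl group on C1 is s-cis.

The product `CO[C@@:4]12O[C@@H:3]([CH:8]=[CH:9]1)[C@H:1](C(=O)C(F)(F)F)[CH2:6]2` has a new six-membered carbon ring, C3, C8, C9, C4, C6, C1, with the oxygen as a bridge between C4 and C3. C4 is now a saturated carbon with two oxygens on it.

In this class two molecules meet at the saddle point; its barriers here are measured from the separated molecules, at B3LYP-D3(BJ)/def2-SVP, on that level's own geometries and harmonic frequencies, each gas ideal at 1 atm, 298.15 K. Three terms lead from the electronic barrier to the free energy of activation: zero-point energy, thermal enthalpy, and minus the temperature times the entropy, each as a change. In free energy the barrier of this step reads 23.3 kcal/mol, in electronic energy 8.2 kcal/mol: they differ by the correction, +15.1 kcal/mol. By itself the entropy term is +14.5 kcal/mol: two molecules that moved freely are one unit at the saddle point, and that motion is now vibration. +15.0 kcal/mol is the median correction over 3,917 of the class's steps, and +14.2 kcal/mol to +15.8 kcal/mol holds four in five of them; the step told here lies inside that range. For a further step of the class: its electronic barrier plus 15.0 kcal/mol, margin 0.8 kcal/mol: enough in at least four of five counted steps. Applied here the rule yields 23.2 kcal/mol, the calculation 23.3 kcal/mol; that leaves 0.1 kcal/mol, which is inside the margin.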